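`C/[C:3](C(=O)C(F)(F)F)=[S+:6]\[O-:8].CC[C:5]#[C:9]C`

One group is changed between these two reactions, and it stands on C5: an ethyl group in one member, a bromine atom in the other. The ethyl member is drawn as `C/[C:3](C(=O)C(F)(F)F)=[S+:6]\[O-:8].CC[C:5]#[C:9]C>>CC[C:5]1=[C:9](C)[C@@:3](C)(C(=O)C(F)(F)F)[S:6][O:8]1`. The bromo member is drawn as `C/[C:3](C(=O)C(F)(F)F)=[S+:6]\[O-:8].C[C:9]#[C:5]Br>>C[C@@:3]1(C(=O)C(F)(F)F)[S:6][O:8][C:5](Br)=[C:9]1C`. One partner, `C/C(=[S+]\[O-])C(=O)C(F)(F)F`, serves both reactions, and C9 carries a methyl group in both.

Where does the changed group sit relative to the reacting atoms? Two bonds form, C3-C9 and O8-C5, and they close a ring of five atoms: C3, S6, O8, C5 and C9. The changed group sits on C5, an atom that gains a bond. What does the change do to the barrier? What does it do at each of the two new bonds, and where does the step end?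

Take the barrier. Here the level is ωB97M-V/def2-TZVP//B3LYP-D3(BJ)/def2-SVP in the gas phase, energies are told in electronic energy and a barrier is measured from the separated molecules, save where something else is named. In the calculation, from the bromo member to the ethyl member the barrier in electronic energy above the separated molecules at ωB97M-V/def2-TZVP//B3LYP-D3(BJ)/def2-SVP in the gas phase goes down by 2.0 kcal/mol, from 26.9 kcal/mol to 24.9 kcal/mol.

Now the transition states, and for them a definition: by bond order is meant the Wiberg bond order in the IAO basis, at B3LYP-D3(BJ)/def2-SVP. In each member the reacting atoms form a ring of five atoms, and the carbonyl group on C3 is s-cis. Its oxygen stands on the same side of its bond to C3 as the double bond C3-S6. Where on the path do these saddle points stand? The transition state is early in both members.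

The bond to ask about now is O8-C5, which ends on the carbon that carries the changed group. How long is it in each member, and how much of its change in bond order has it made? The two members are about the same in the O8-C5 distance, the share of its change in bond order that C3-C9 has made and the share of its change in bond order that O8-C5 has made, all at the transition state.

That leaves the length of C3-C9, the bond on the other carbon of the triple bond. The computed ethyl structure has 2.21 Å for C3-C9 and 2.15 Å for O8-C5 at the transition state of the ethyl member. The computed bromo structure has 2.24 Å for C3-C9 and 2.14 Å for O8-C5 at the transition state of the bromo member.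

Where does the step end? The ethyl member closes to `CC[C:5]1=[C:9](C)[C@@:3](C)(C(=O)C(F)(F)F)[S:6][O:8]1`, and the bromo member closes to `C[C:9]1=[C:5](Br)[O:8][S:6][C@@:3]1(C)C(=O)C(F)(F)F`. In both rings C3-S6 drops to a single bond, and a double bond remains between C5 and C9. The reaction energy in electronic energy between the separate, relaxed molecules of the two sides at ωB97M-V/def2-TZVP//B3LYP-D3(BJ)/def2-SVP in the gas phase for the ethyl member, -50.5 kcal/mol, is higher than that for the bromo member, -52.7 kcal/mol.

For the geometry calculation itself, the barrier in electronic energy above the separated molecules at B3LYP-D3(BJ)/def2-SVP in the gas phase for the ethyl member, 14.6 kcal/mol, is lower than that for the bromo member, 16.7 kcal/mol.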